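Which groups sit on the reacting atoms of `N#CC[C:1]#[N+:3][S-:6].C/[CH:9]=[N:5]/c1ccc(F)cc1>>C[C@H:9]1[S:6][N:3]=[C:1](CC#N)[N:5]1c1ccc(F)cc1`? In the nitrile sulfide `N#CC[C:1]#[N+:3][S-:6]` a cyanomethyl group stands on C1, its methylene carbon joining C1 to a cyano group. S6, at the other end of the chain, bears the negative formal charge, and N3 bears the positive one. In the imine `C/[CH:9]=[N:5]/c1ccc(F)cc1` a methyl group and a hydrogen stand on C9, and a para-fluorophenyl group stands on N5; the methyl and aryl groups are drawn on opposite sides of the double bond.

The step drawn here, read from left to right, is a 1,3-dipolar cycloaddition of a nitrile sulfide to an imine.

What stands on the product side? There is one molecule, `C[C@H]1SN=C(CC#N)N1c1ccc(F)cc1`, with a ring of five atoms and no formal charge.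

Which bonds are new? C1-N5 forms, joining the nitrile carbon to the imine nitrogen, and S6-C9 forms, joining the sulfur to the imine carbon. Two bonds form, and the ring closes through them.

Which bonds are gone? Every pair of atoms bonded on the reactant side stays bonded, and what is lost is one bond of a multiple bond in each molecule. C1-N3 is drawn triple in the nitrile sulfide and double in the product, and N5-C9 drops to a single bond.

What is new at C9? It is a stereocentre in the product, drawn as one configuration.

The class is one in which two molecules become one; both reaction energies are differences between the separate, relaxed molecules of the two sides, product side less reactant side; the level is B3LYP-D3(BJ)/def2-SVP in the gas phase, for geometries and harmonic frequencies too; free energies are for ideal gases at 298.15 K, each species at 1 atm. In electronic energy the reaction energy is -47.3 kcal/mol, in free energy -29.8 kcal/mol: this step's correction comes to +17.5 kcal/mol. +14.7 kcal/mol is the entropy term by itself: two freely moving molecules have become one, which trades translation and rotation for vibration; the remaining +2.8 kcal/mol of the correction comes from zero-point energy and thermal enthalpy. Taking every class together, over 22,021 computed steps in which two molecules become one, none larger than 28 non-hydrogen atoms, +18.1 kcal/mol is the median correction, and from +16.1 kcal/mol to +19.7 kcal/mol lie four in five; a step of an unknown class can go by this: add 18.1 kcal/mol to its electronic reaction energy, give or take 2.0 kcal/mol. That margin comes from the classes counted, most of them cycloadditions, and does not hold for every class: many steps that join two molecules add only about 15 kcal/mol. For the 69 steps counted in this class alone the correction has a median of +17.5 kcal/mol and spans +15.9 kcal/mol to +18.8 kcal/mol in four cases of five; the step told here stands inside that range. With the class known, add 17.5 kcal/mol to a further step's electronic reaction energy to get the one in free energy, with a margin of 1.6 kcal/mol, that range's farthest reach from its median; the two margins come from how far the corrections scatter; the error of the level itself is in neither. For this step the count of molecules alone leads to -29.2 kcal/mol, the calculation to -29.8 kcal/mol: a gap of 0.6 kcal/mol, inside the count's margin of 2.0 kcal/mol. The class's rule on this step: -47.3 kcal/mol plus 17.5 kcal/mol gives -29.8 kcal/mol, which is the computed value to the tenth; the nearer estimate is the class's.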